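The bonds that have to be made and changed stand in the atom labels of `C[C:7]#[N+:4][O-:5].COc1ccc(C[C:9]#[CH:8])cc1>>COc1ccc(C[c:9]2[o:5][n:4][c:7](C)[cH:8]2)cc1`. As drawn, from left to right, this step is a 1,3-dipolar cycloaddition of a nitrile oxide to an alkyne.

Which bonds are new? C7-C8 forms and O5-C9 forms. These two are the only new bonds of the step. Nothing comes apart: every pair of atoms bonded on the left is still bonded on the right.

Which bonds stay but are drawn differently? C7-N4 and C8-C9 are drawn as triple bonds on the left, and on the right each is a bond of the new ring. N4-O5 links the atoms that carry the formal charges on the left, and on the right it is a ring bond too.

What is the first partner? It is the nitrile oxide `C[C:7]#[N+:4][O-:5]`, a sequence of C7, N4 and O5, with a formal plus charge on N4 and a formal minus charge on O5. A methyl group sits on C7. N4 and O5 carry no group at all.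

What is the second partner? It is the alkyne `COc1ccc(C[C:9]#[CH:8])cc1`, whose triple bond joins C8 and C9. C8 is the terminal carbon and bears one hydrogen. C9 bears a methylene group, and that methylene links the alkyne to a benzene ring with a methoxy group para to it.

What does the product look like? It is `COc1ccc(C[c:9]2[o:5][n:4][c:7](C)[cH:8]2)cc1`, with a five-membered ring that runs O5, N4, C7, C8, C9 and back to O5. The two ends of the nitrile oxide have each taken one alkyne carbon.

Where do the groups end up? The methyl group stays on C7, next to N4. The methylene group stays on C9, next to O5, and carries the methoxy-bearing benzene ring outside the new ring. C8 keeps its hydrogen and stands between C7 and C9.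

What shape lies between the two sides? At the saddle point the reacting atoms form a ring of five atoms: C7, N4, O5, C9 and C8.

At B3LYP-D3(BJ)/def2-SVP in the gas phase: electronic energies, counted from the complex of the two partners; a bond's progress is the share made of its change in Wiberg bond order between the path's two ends. 20.0 kcal/mol is the barrier, -73.7 kcal/mol the reaction energy. The saddle point has C7-C8 at 2.22 Å (bond order 0.26) and O5-C9 at 2.41 Å (bond order 0.17). 18%: so far, on the mean, the two forming bonds have come at the saddle point; over 120 steps of the class, computed alike, the median is 18%, and the middle eight tenths run from 16% to 20%: this step lies inside that span. Cut in two at their median reaction energy, -76.2 kcal/mol, these steps part so: the more downhill half has its saddle points at a median of 17%, the other half at 19%: in this class the bonds have come less far at the saddle points of the more downhill steps; this step is of the less downhill half. Three classes computed alike, in the order of their median reaction energies, each with that median and with the median of how far the bonds have come at its saddle points: this step's own class, 120 steps: -76.2 kcal/mol, 18%; 39 steps of the kind a 1,3-dipolar cycloaddition of a nitrone to an imine: -12.6 kcal/mol, 44%; 61 steps of the kind a Chugaev elimination: +3.3 kcal/mol, 45%. On a next step of this step's class allow for 2 points to either side of the class's median: eight of ten or more of its steps lie within that; less far the more downhill that next step is.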